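The bonds to be made and broken are read off the labelled reaction `[CH:7]#[N+:3][O-:1].C[N:2]=[CH2:5]>>C[N:2]1[CH:7]=[N:3][O:1][CH2:5]1`. As drawn, from left to right, this step is a 1,3-dipolar cycloaddition of a nitrile oxide to an imine. Two bonds have to be made, C7-N2 and O1-C5, and every atom of both molecules stays attached to its old neighbours. The nitrile oxide `[CH:7]#[N+:3][O-:1]` is a chain of three heavy atoms, C7, N3 and O1, in that order. C7 bears a single hydrogen and is joined to N3 by a triple bond. N3 carries the formal positive charge, and O1, at the end of the chain, carries the formal negative charge. The imine `[CH2:5]=[N:2]C` has a double bond between N2 and C5. N2 bears a methyl group, and C5 is a methylene end with two hydrogens. The reacting ends of the chain are C7 and O1, and those of the imine are N2 and C5. Carbon C7 is joined to nitrogen N2, and oxygen O1 to carbon C5, so each new bond links an end of the chain to an end of the imine. C7-N3 drops to a double bond. N2-C5 drops to a single bond. N3-O1 is drawn as a single bond on both sides of the reaction. At the saddle point the reacting atoms form a ring of five atoms. The product `C[N:2]1[CH:7]=[N:3][O:1][CH2:5]1` contains a new five-membered ring, closed by C7-N2 and O1-C5. In it C7 bears N2 beside its hydrogen, C5 bears O1 beside its two hydrogens, N2 has three single bonds, and the formal charges on N3 and O1 are gone. Barriers from the separated molecules, in electronic energy, in the gas phase, on geometries optimised at B3LYP-D3(BJ)/def2-SVP. This step's barrier is 9.5 kcal/mol at B3LYP-D3(BJ)/def2-SVP and 11.2 kcal/mol at B3LYP-D3(BJ)/def2-TZVP: it moves by +1.7 kcal/mol. In its class, 50 steps computed alike, the same change comes to +3.1 kcal/mol in the median and to between +2.0 kcal/mol and +4.2 kcal/mol in eight of ten: this step lies under the lower end of that span. In eight of ten or more of these steps the class's median, added to the barrier at B3LYP-D3(BJ)/def2-SVP, gave the barrier at B3LYP-D3(BJ)/def2-TZVP to within 1.1 kcal/mol: on a next step of the class computed alike allow for that much. For this step the sum is 12.6 kcal/mol and the barrier at B3LYP-D3(BJ)/def2-TZVP 11.2 kcal/mol: 1.4 kcal/mol apart, outside the allowance; without the median added the miss is 1.7 kcal/mol; this step is itself among the 50 steps counted.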